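Drawn as `CC[O:7][C@:3]1(CC(C)C)[N:5]=[N:9]1>>CC[O:7][C:3]CC(C)C.[N:5]#[N:9]`, the step centres on C3, which bears an ethoxy group through O7 and an isobutyl group through a methylene carbon. The step drawn here, read from left to right, is a loss of dinitrogen from a diazirine to a carbene. The reactant `CC[O:7][C:3]1(CC(C)C)[N:5]=[N:9]1` contains a three-membered ring of C3, N5 and N9, with a double bond between N5 and N9 and a single bond from each nitrogen to C3. C3 has four neighbours and carries no hydrogen. N5 and N9 have only C3 and each other as neighbours, and neither carries a substituent. In the isobutyl chain, the methylene carbon on C3 is joined to a carbon bearing two methyl groups. The two bonds that break are C3-N5 and C3-N9, and one molecule gives two. One product, `[N:5]#[N:9]`, is drawn with a triple bond between N5 and N9. In the other, `CC[O:7][C:3]CC(C)C`, C3 is bonded to two atoms alone: O7 and the methylene carbon. No atom on either side is drawn with a formal charge. Barriers are heights above the reactant at its lowest located minimum; a solvent model enters by single points alone, on the geometries optimised in the gas phase; one level serves throughout, B3LYP-D3(BJ)/def2-SVP, and the energies are electronic. The barrier of this step is 26.0 kcal/mol in a conductor-like polarizable continuum model of acetonitrile, 26.4 kcal/mol in the SMD (solvation model based on density) continuum model of acetonitrile; that makes a shift of +0.4 kcal/mol. In the class as counted, 105 steps, a median shift of +0.6 kcal/mol is found, and a span of +0.1 kcal/mol to +1.0 kcal/mol for eight of ten; this step is one of the counted; it lies within that span. With a further step of the class in view, add 0.6 kcal/mol to the value in the conductor-like model of acetonitrile, and the result estimates that step's barrier in the SMD model of acetonitrile; that estimate has a margin of 0.5 kcal/mol (so far does the span reach from its median); such a margin leaves each model's own error aside; the margin of this class is larger than half of its median shift (0.5 kcal/mol against 0.6 kcal/mol): in eight of ten counted steps the barrier shifts the same way, by +0.1 kcal/mol at one end and +1.0 kcal/mol at the other. Worked through for this step, 26.0 kcal/mol plus 0.6 kcal/mol equals 26.6 kcal/mol; the calculation in the SMD model of acetonitrile gives 26.4 kcal/mol, a distance of 0.2 kcal/mol, inside the margin; the barrier in the conductor-like model of acetonitrile, left as it is, lies 0.4 kcal/mol from the value computed in the SMD model of acetonitrile.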